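`Fc1c(F)c(F)c(C[N+:6]([B-:2](F)(F)[CH2:5][CH:4]=[CH2:9])=[CH2:7])c(F)c1F`

A: Six atoms make the ring in which the bonds change: C7, N6, B2, C5, C4 and C9. The step as drawn is `Fc1c(F)c(F)c(C[N+:6]([B-:2](F)(F)[CH2:5][CH:4]=[CH2:9])=[CH2:7])c(F)c1F>>Fc1c(F)c(F)c(C[N:6]([B:2](F)F)[CH2:7][CH2:9][CH:4]=[CH2:5])c(F)c1F`.

B: What is that step?

A: As drawn, from left to right, this step is a transfer of the allyl group from boron to the imine carbon within the adduct of an allylborane with an imine, over a ring of six, giving an aminoborane.

B: Go through the ring bond by bond.

A: C9-C7 forms and C5-B2 breaks. C4-C5 rises to a double bond. C9-C4 drops to a single bond, and N6-C7 drops to a single bond too. In the reactant, B2 carries a formal minus charge and N6 a formal plus charge; in the product, both are neutral.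

B: How high is the barrier? And does its value stay put when the kind of energy or the level changes?

A: One convention to begin with: the level is ωB97M-V/def2-TZVP//B3LYP-D3(BJ)/def2-SVP in the gas phase, the energies are given in electronic energy and a barrier is counted from the minimum at the reactant end of the path, unless something else is named. The calculation gives a barrier of 7.6 kcal/mol at ωB97M-V/def2-TZVP//B3LYP-D3(BJ)/def2-SVP in the gas phase, in electronic energy, above the minimum at the reactant end of the path.

B: What happens once zero-point energy enters?

A: Zero-point energy is the vibrational energy that a molecule keeps even in its lowest vibrational state. With it, the climb stands at a barrier of 8.0 kcal/mol at ωB97M-V/def2-TZVP//B3LYP-D3(BJ)/def2-SVP in the gas phase, in electronic energy with zero-point energy, above the minimum at the reactant end of the path.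

B: And the next kind of energy, enthalpy?

A: There the step shows a barrier of 7.2 kcal/mol at ωB97M-V/def2-TZVP//B3LYP-D3(BJ)/def2-SVP in the gas phase, in enthalpy, above the minimum at the reactant end of the path.

B: Free energy?

A: The step has a barrier of 9.2 kcal/mol at ωB97M-V/def2-TZVP//B3LYP-D3(BJ)/def2-SVP in the gas phase, in free energy (harmonic, 1 atm), above the minimum at the reactant end of the path. Treating the low modes separately, the calculation has a barrier of 8.9 kcal/mol at ωB97M-V/def2-TZVP//B3LYP-D3(BJ)/def2-SVP in the gas phase, in free energy (low modes after Grimme, 1 atm), above the minimum at the reactant end of the path.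

B: What about the other standard state?

A: The harmonic treatment there gives a barrier of 9.2 kcal/mol at ωB97M-V/def2-TZVP//B3LYP-D3(BJ)/def2-SVP in the gas phase, in free energy (harmonic, 1 M), above the minimum at the reactant end of the path. The low-mode treatment there gives a barrier of 8.9 kcal/mol at ωB97M-V/def2-TZVP//B3LYP-D3(BJ)/def2-SVP in the gas phase, in free energy (low modes after Grimme, 1 M), above the minimum at the reactant end of the path.

B: Now keep the geometries and vary the level. What comes out?

A: On the geometries optimised at B3LYP-D3(BJ)/def2-SVP, the saddle point's and those of the minima on both sides, the barrier in electronic energy above the minimum at the reactant end of the path in the gas phase comes to 4.7 kcal/mol at B3LYP-D3(BJ)/def2-SVP, 6.7 kcal/mol at M06-2X/def2-TZVP, 7.2 kcal/mol at ωB97X-D/6-311+G(d,p), 6.1 kcal/mol at ωB97X-D/def2-SVP and 7.6 kcal/mol at ωB97M-V/def2-TZVP.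

B: And the shifts against the level of the geometries themselves?

A: From B3LYP-D3(BJ)/def2-SVP to ωB97X-D/def2-SVP//B3LYP-D3(BJ)/def2-SVP the barrier, counted from the minimum at the reactant end of the path, rises by 1.4 kcal/mol; both barriers are in electronic energy in the gas phase. From B3LYP-D3(BJ)/def2-SVP to M06-2X/def2-TZVP//B3LYP-D3(BJ)/def2-SVP the barrier, counted from the minimum at the reactant end of the path, rises by 2.0 kcal/mol; both barriers are in electronic energy in the gas phase. From B3LYP-D3(BJ)/def2-SVP to ωB97X-D/6-311+G(d,p)//B3LYP-D3(BJ)/def2-SVP the barrier, counted from the minimum at the reactant end of the path, rises by 2.5 kcal/mol; both barriers are in electronic energy in the gas phase.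

B: Where does the step lead?

A: To the aminoborane `C=CCCN(Cc1c(F)c(F)c(F)c(F)c1F)B(F)F`. The step has a reaction energy of -24.2 kcal/mol at B3LYP-D3(BJ)/def2-SVP in the gas phase, in electronic energy, between the minima at the two ends of the path. It has a reaction energy of -25.3 kcal/mol at ωB97M-V/def2-TZVP//B3LYP-D3(BJ)/def2-SVP in the gas phase, in electronic energy, between the minima at the two ends of the path.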